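How high is the barrier when you force two joined aromatic rings past each other? Turn to the drawings, and take them one at a time. Here is molecule A, `COc1c[cH:8][c:9]2c(c1)n(C)[cH:10][c:6]2-[n:5]1[cH:1]cc2c(OC)c(OC)c(OC)[cH:3][c:7]21`, and here is molecule B, `N#Cc1c2[c:13]([c:16](-[c:15]3[c:12]4[cH:14]cccc4cc[cH:17]3)[cH:18]c1N1CCc3ccccc3C1)CCCC2`. In each the step is a turn about the bond linking two aromatic rings, by way of the flat form. Every value you meet below has one origin. The neural network potential OrbMol v2 provided the energies and coordinates.

Begin with the atoms that flank each bond you are watching. Around N5-C6 of molecule A, C7 belongs to a fused ring, C1 bears a hydrogen, C9 belongs to a fused ring and C10 bears a hydrogen. Next to the axis of molecule B, C13 belongs to a fused ring, C18 bears a hydrogen, C12 belongs to a fused ring and C17 bears a hydrogen. You see the same pattern on both sides of both bonds, and that is what the two have in common. Now look at the rings themselves. In molecule A, N5-C6 joins two five-membered rings, each fused to a benzene ring, and one end of the bond is a ring nitrogen. In molecule B, C15-C16 joins two six-membered rings, with carbon at both ends: a naphthalene on one side, and on the other a benzene ring fused to a saturated six-membered ring. These molecules differ in more than the groups beside the axis. Molecule A carries three methoxy groups on the indole that holds N5, and one methoxy group and a nitrogen methyl group on the other indole. Molecule B carries a nitrile and a tetrahydroisoquinoline, joined through its nitrogen, on its benzene ring.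

What meets what as the rings of molecule A go by? In the flat form of molecule A C7 lines up with C10, and C1 with C9. At the transition state the twist about N5-C6 of molecule A comes to 0°; it is about 65° before the turn and about 65° after the turn. The torsion angle C7-N5-C6-C9 of molecule A is 180° in the transition structure. Where C7 of molecule A passes C10, the nearest approach is H3···H10 at 1.80 Å. Where C1 of molecule A passes C9, H1···H8 closes to 1.79 Å at the transition state. What does the bond itself do? N5-C6 of molecule A keeps the value 1.41 Å from start to end. The angle C7-N5-C6 of molecule A moves from 126° through 128° in the transition state to 126°. The zero is the first minimum, with gas-phase electronic energy. You pay a climb of 6.6 kcal/mol to the saddle point for molecule A. Each barrier comes from one starting conformer only. The end of molecule A lies at 0.1 kcal/mol against the start, which counts as level. The potential approximates ωB97M-V in def2-TZVPD.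

And what meets what in molecule B? At the transition state C12 of molecule B faces C18 and C17 faces C13. The twist about C15-C16 of molecule B goes from about 70° before the turn to 15° at the transition state and to about 80° after the turn. At the transition state, where C12 of molecule B meets C18, H14···H18 is down to 1.61 Å. Here you find a saddle point 27.4 kcal/mol above the start for molecule B. End minus start of molecule B comes to 0.0 kcal/mol, and the two count as level. A single way over the top was found per molecule, and more may exist. Which of the two barriers is higher? Molecule B has the higher barrier, 20.8 kcal/mol above that of molecule A.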